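Two bonds to make and one to break in `Clc1cccc(C[C:6]#[CH:5])c1.Cl[B:9](Cl)[Cl:3]>>Clc1cccc(C/[C:6](=[CH:5]/[Cl:3])[B:9](Cl)Cl)c1`: C6-B9 forms, C5-Cl3 forms, B9-Cl3 breaks. The alkyne `[CH:5]#[C:6]Cc1cccc(Cl)c1` is terminal: C5 carries a hydrogen and is triple-bonded to C6, and C6 carries a methylene group, which links it to a six-membered ring with a chlorine on it. The other partner, `Cl[B:9](Cl)[Cl:3]`, is boron trichloride: B9 with three chlorines, one of them Cl3, the atom that has to travel from B9 to C5. In the product `[Cl:3]/[CH:5]=[C:6](/Cc1cccc(Cl)c1)[B:9](Cl)Cl` the link between C5 and C6 is a double bond. C5 carries Cl3 and its hydrogen, C6 carries the methylene group and B9, and B9 keeps its two other chlorines. Boron ends up on the inner alkyne carbon, C6, and chlorine on the terminal one, C5. The ring and its chlorine take no part in the bond changes as drawn.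

The step drawn here, read from left to right, is a haloboration of an alkyne, boron and the halogen adding to one side over four centres.

The four atoms concerned are C5, C6, B9 and Cl3. Three things to settle for this step, each in its turn: where the transition state lies, how high it stands, and in what order the bonds change.

Conventions for these notes: unless something else is named, an energy here is an electronic energy at B3LYP-D3(BJ)/def2-SVP in the gas phase and a barrier is counted from the complex of the two partners. And for anything on bonds, by bond order is meant the Wiberg bond order in the IAO basis, by charge the IAO charge.

Watch B9, with its distances to C6 and Cl3, and C5, with its distance to Cl3. In the calculation, once 1% of the stretch of the path in which the bonds change lies behind, the electronic energy at B3LYP-D3(BJ)/def2-SVP in the gas phase has come to 8.6 kcal/mol above the complex of the two partners; C6-B9 measures 2.50 Å (bond order 0.10), C5-Cl3 measures 2.86 Å (0.01), B9-Cl3 measures 1.78 Å (1.12).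

Where does the transition state lie? The transition state is reached at 34% of the stretch of the path in which the bonds change. How high is it? The climb comes out as a 21.6 kcal/mol barrier at B3LYP-D3(BJ)/def2-SVP in the gas phase, in electronic energy, above the complex of the two partners. Beside it I note a 24.2 kcal/mol barrier at ωB97M-V/def2-TZVP//B3LYP-D3(BJ)/def2-SVP in the gas phase, in electronic energy, above the complex of the two partners.

Do C6-B9, C5-Cl3 and B9-Cl3 change together, or one after the other? Along the path C6-B9 changes before C5-Cl3, and along the path B9-Cl3 lags behind C6-B9. Along the path C5-Cl3 and B9-Cl3 change together. By what point has each bond gone through its midpoint? C6-B9 has made half of its change by 26% of the stretch of the path in which the bonds change, C5-Cl3 has made half of its change by 44% of that stretch, and B9-Cl3 has made half of its change by 48% of that stretch.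

And at the saddle point itself, how does C6-B9 stand against the two bonds at Cl3? At the transition state, C5-Cl3 is less advanced than C6-B9, and at the transition state, B9-Cl3 is less advanced than C6-B9. Is the transition state early, central or late? Early or late is judged here by the bond orders: on average the three forming and breaking bonds have come 41% of their way at the transition state (early under 40%, late over 60%), which makes it central; the place on the way, in per cent of the stretch, is a second measure. For the record of this step, the path runs in one stage.

Now C5-Cl3 and B9-Cl3 once more, the two bonds at Cl3, with C6-B9 beside them. On the computed path, once 76% of the stretch of the path in which the bonds change lies behind, the electronic energy at B3LYP-D3(BJ)/def2-SVP in the gas phase has come to 1.3 kcal/mol below the complex of the two partners; C6-B9 measures 1.56 Å (bond order 0.93), C5-Cl3 measures 1.80 Å (0.97), B9-Cl3 measures 2.49 Å (0.19).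

At 76% of that stretch the path is not yet at its end: the energy there lies 11.7 kcal/mol above the minimum at the product end of the path. The step has a reaction energy of -13.0 kcal/mol at B3LYP-D3(BJ)/def2-SVP in the gas phase, in electronic energy, between the minima at the two ends of the path.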